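I have one drawing to work from: `C=CC[N+:7](=[CH2:5])[O-:4].CC(=O)N(C)[CH:1]=[CH2:2]>>C=CC[N:7]1[CH2:5][CH2:2][C@@H:1](N(C)C(C)=O)[O:4]1`. The forecaster thought of the amide nitrogen at once. The forecaster reasoned that its lone pair would push electron density onto the terminal carbon C2. It reasoned that C1 would be left as the carbon able to bear positive character.

I pause there and read the drawing myself. As drawn, from left to right, this step is a 1,3-dipolar cycloaddition of a nitrone to an alkene. Partner A is `C=CC[N+:7](=[CH2:5])[O-:4]`, which bears O4, C5 and N7, and partner B is `[CH2:2]=[CH:1]N(C)C(C)=O`, which bears C1 and C2. C5 is a methylene end, joined by a double bond to N7. N7 also carries O4 and the allyl group. C1 bears the amide nitrogen, and C2 is the bare methylene end of the vinyl group. Two bonds form: C5-C2 and O4-C1. The new ring holds five atoms: N7, C5, C2, C1 and O4. C5-N7 drops to a single bond. C2-C1 drops to a single bond. That much I can commit to from the drawing alone.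

Back to the forecaster. The forecaster judged C5 to be the electrophilic end of the dipole and O4 the nucleophilic end. It reasoned that nucleophilic C2 would reach for electrophilic C5. It thought the two bonds would not form evenly. It expected C5-C2 to be the shorter one at the saddle point, and it expected O4-C1 to be the longer one. The forecaster reasoned that an electron-rich alkene would react readily with a simple nitrone, and it guessed a figure for the barrier above the complex. It expected the bonds at the saddle point to be still long. The forecaster concluded that the transition state should be early, with both fragments close to their reactant shapes.

Now I go to the calculation, one item at a time. The transition state carries a single imaginary frequency of 386i cm-1. The path runs in one stage. The transition state is exo, and its reacting atoms form a ring of five atoms.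

What do the two forming bonds measure there? The optimised structure has C5-C2 measuring 2.10 Å at the transition state. The forecast of 2.15 Å for C5-C2 proved 0.05 Å too long, which counts as a hit. The other forming bond comes to O4-C1 measuring 2.27 Å. The forecast of 2.40 Å for O4-C1 proved 0.13 Å too long, which counts as a hit. The finished ring has C5-C2 measuring 1.54 Å at the product end of the path and O4-C1 measuring 1.45 Å.

Lengths alone leave me wanting a second measure. Charges are IAO charges and bond orders are Wiberg bond orders in the IAO basis, at B3LYP-D3(BJ)/def2-SVP. The new bonds stand at C5-C2 with a bond order of 0.44 at the transition state and O4-C1 with a bond order of 0.26. The bonds already in place show C5-N7 with a bond order of 1.35, C2-C1 with a bond order of 1.45 and N7-O4 with a bond order of 1.19. C5-C2 has covered 45% of the way to its product bond order. O4-C1 has covered 29% of the way to its product bond order. The two forming bonds have made 37% of their change in bond order on average. The blind forecast that the transition state would be early holds: this is an early transition state.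

Next I follow the electrons between the two molecules. Partner B has given up 0.07 e of charge at the transition state, and partner A has taken up 0.07 e of charge at the transition state. At one carbon end I set C5 with a charge of -0.26 e at the reactant end of the path beside C5 with a charge of -0.17 e at the transition state. At the other carbon end I set C2 with a charge of -0.39 e at the reactant end of the path beside C2 with a charge of -0.35 e at the transition state.

I am ready for energies. The setting, unless another is named: electronic energy, ωB97M-V/def2-TZVP//B3LYP-D3(BJ)/def2-SVP, the gas phase, with a barrier measured from the complex of the two partners. The frontier orbitals come in here. Across the two partners, the gap from the HOMO of partner A to the LUMO of partner B at B3LYP-D3(BJ)/def2-SVP, 5.7 eV, and the gap from the HOMO of partner B to the LUMO of partner A at B3LYP-D3(BJ)/def2-SVP, 5.6 eV, are about the same.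

Bending each molecule into its saddle-point shape comes at a cost. The electronic distortion energy of partner A at B3LYP-D3(BJ)/def2-SVP in the gas phase, 16.0 kcal/mol, is larger than that of partner B, 7.1 kcal/mol. I write the whole balance down in one line. The 16.0 kcal/mol of electronic energy to distort partner A, the 7.1 kcal/mol of electronic energy to distort partner B and the electronic interaction energy of -18.8 kcal/mol between them add up to the barrier of 4.3 kcal/mol in electronic energy above the separated molecules at B3LYP-D3(BJ)/def2-SVP in the gas phase.

The ring closes with a reaction energy of -26.2 kcal/mol at ωB97M-V/def2-TZVP//B3LYP-D3(BJ)/def2-SVP in the gas phase, in electronic energy, between the minima at the two ends of the path.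

One height remains, and I have saved it for the end. The climb comes out as an 18.4 kcal/mol barrier at ωB97M-V/def2-TZVP//B3LYP-D3(BJ)/def2-SVP in the gas phase, in electronic energy, above the complex of the two partners. The blind forecast of 14.0 kcal/mol for the barrier in electronic energy above the complex of the two partners at ωB97M-V/def2-TZVP//B3LYP-D3(BJ)/def2-SVP in the gas phase proved 4.4 kcal/mol too low.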